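What sits on and next to the reacting atoms can be read off the labelled drawing: `COC(=O)[C@:1]12C[C@](C)(C(F)(F)F)[C@H:9]([CH:5]=[CH:7]1)[O:2][C:4]2=O>>COC(=O)[C:1]1=[CH:7][CH:5]=[CH:9][C@@](C)(C(F)(F)F)C1.O=[C:4]=[O:2]`. As drawn, from left to right, this step is a retro-Diels-Alder loss of carbon dioxide from the bicyclic adduct of a 2-pyrone and an alkene.

In the reactant, C1 is a bridgehead that carries a methyl ester group and is bonded to C4, to C7 and to a ring methylene group. C9, the other bridgehead, carries one hydrogen and is bonded to O2, to C5 and to a ring carbon that bears a methyl group and a trifluoromethyl group. That carbon and the methylene group form one of the three two-atom bridges between C1 and C9. C7 and C5, joined by a double bond, form another. C4 and O2 form the remaining one, a lactone unit in which C4 also carries a carbonyl oxygen. Two bonds break, C1-C4 and C9-O2. C4 leaves with O2 and its carbonyl oxygen as `O=[C:4]=[O:2]`, in which O2-C4 rises to a double bond. In the six-membered ring of `COC(=O)[C:1]1=[CH:7][CH:5]=[CH:9][C@@](C)(C(F)(F)F)C1`, C7-C5 drops to a single bond, and C1-C7 and C5-C9 each rise to a double bond.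

Barriers are told in electronic energy, at B3LYP-D3(BJ)/def2-SVP; nothing was optimised in a solvent model: the gas-phase geometries are kept, and the energy in such a model is computed on them as they are; each barrier stands above the reactant at its lowest located minimum. The barrier of this step is 29.6 kcal/mol in the gas phase, 29.0 kcal/mol in a conductor-like polarizable continuum model of toluene; the shift with the change of medium is -0.6 kcal/mol. Among the steps counted for the class, 400 in all, eight of ten shifts lie from -1.2 kcal/mol to -0.3 kcal/mol, around a median of -0.9 kcal/mol; this step belongs to those counted and lies within that span. For a further step that belongs to this class, take 0.9 kcal/mol off its barrier in the gas phase to estimate the one in the conductor-like model of toluene; the margin that goes with the estimate is 0.6 kcal/mol (so far does the span reach from its median); the margin takes up the spread of the shift: how near a continuum model comes to a real solvent is another matter; at 0.6 kcal/mol the margin is over half of the median's 0.9 kcal/mol: the rule says which way the barrier shifts rather than how far. For the step at hand, 29.6 kcal/mol less 0.9 kcal/mol gives 28.7 kcal/mol, beside 29.0 kcal/mol computed in the conductor-like model of toluene, and that leaves 0.3 kcal/mol, inside the margin; had nothing been taken off, 0.6 kcal/mol would lie between the two.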